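In `C/[C:9](C1OCCO1)=[S+:3]\[O-:8].O=C[CH:6]=[CH2:4]>>C[C@@:9]1(C2OCCO2)[S:3][O:8][CH2:4][C@@H:6]1C=O`, the bonds to be made are C9-C6 and O8-C4, and the double bonds C9-S3 and C6-C4 each drop to a single bond. The step drawn here, read from left to right, is a 1,3-dipolar cycloaddition of a sulfine (a thiocarbonyl oxide) to an alkene. The sulfine `C/[C:9](C1OCCO1)=[S+:3]\[O-:8]` offers a chain of three atoms: C9, S3 and O8. C9 is double-bonded to S3, which carries the formal positive charge, and O8, joined to S3 by a single bond, carries the formal negative charge. Besides S3, C9 bears a methyl group and a dioxolane ring, a saturated five-membered ring with two oxygen atoms, attached through the carbon that stands between those oxygens. The alkene `O=C[CH:6]=[CH2:4]` has two unlike ends. C4 is a methylene end with two hydrogens, and C6 bears one hydrogen and a formyl group, whose carbon-oxygen double bond is drawn unchanged on both sides of the reaction. The new bonds pair the ends of the two molecules in one particular way: C9, the carbon end of the sulfine, joins C6, the alkene carbon with the formyl group, and O8, the oxygen end, joins the methylene end C4. At the saddle point the reacting atoms form a ring of five atoms, and the transition state is endo, with the formyl group s-trans to the C6-C4 double bond. The product `C[C@@:9]1(C2OCCO2)[S:3][O:8][CH2:4][C@@H:6]1C=O` contains a new five-membered ring made up of S3, O8, C4, C6 and C9, and it has no formal charges. C9 now bears the methyl group, the dioxolane ring, S3 and C6, and C6 keeps its hydrogen and formyl group beside C4 and C9. Geometries from B3LYP-D3(BJ)/def2-SVP; on them electronic energies in the gas phase, barriers from the separated molecules. The barrier of this step: 17.5 kcal/mol at B3LYP/def2-SVP; 7.9 kcal/mol at B3LYP-D3(BJ)/def2-SVP; the move, -9.6 kcal/mol. Among the 423 steps of its class computed alike the median move is -10.3 kcal/mol; between -12.4 kcal/mol and -8.1 kcal/mol lie eight of ten: this step lies inside that span. What to allow for on a next step of this class computed alike: 2.2 kcal/mol around the barrier at B3LYP/def2-SVP with the class's median added, as in eight of ten or more of these steps. Held against this step: the sum, 7.2 kcal/mol, lies 0.7 kcal/mol from the barrier at B3LYP-D3(BJ)/def2-SVP, 7.9 kcal/mol: inside the allowance. Oxidised sulfur needs a larger basis than def2-SVP. B3LYP-D3(BJ)/def2-SVP puts this step's barrier too low: on the same geometries ωB97M-V/def2-TZVP gives 19.7 kcal/mol.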